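`COc1ccc([C@:6]2(C)[CH:5]=[CH:1][CH2:4][S:7]2(=O)=O)cc1>>COc1ccc(/[C:6](C)=[CH:5]/[CH:1]=[CH2:4])cc1.O=[S:7]=O`

`C[C@:6]1(C2CCC2)[CH:5]=[CH:1][CH2:4][S:7]1(=O)=O>>C/[C:6](C1CCC1)=[CH:5]\[CH:1]=[CH2:4].O=[S:7]=O`

Taken from left to right as drawn, the one reaction is a cheletropic loss of sulfur dioxide from a 3-sulfolene to a diene and so is the other.

Same core in the 4-methoxyphenyl member and the cyclobutyl member: each left-hand side is one molecule, a five-membered ring with a sulfonyl group in it, and each right-hand side is two molecules, an open-chain diene and sulfur dioxide. Ring walk, for my own use: S7 is bonded to C6 and C4, C6 to C5, C5 doubly to C1, and C1 to C4. C6 carries a methyl group and the varied group; C4 is a methylene. Two bonds break, C6-S7 and C4-S7. On the right, S7 is bonded to its two oxygens alone. The right-hand side joins no pair of atoms that is unbonded on the left; what it has in place of the two lost bonds is two new double bonds. C6-C5 rises to a double bond, and C1-C4 rises to a double bond. C5-C1 drops to a single bond. The diene chain runs from C6 through C5 and C1 to C4, with C4 as a methylene end. The one thing changed from member to member is the group on C6: a 4-methoxyphenyl group in the one and a cyclobutyl group in the other, each bonded through a ring carbon. The methoxy group lies further off, para to that carbon. On the left the varied group sits directly on C6, an atom whose bonds change, and C6 is bonded to S7. On the right it sits on C6 at the end of the diene, beside the methyl group.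

For both members the reaction energy is taken between the separate, relaxed molecules of the two sides, right-hand side less left-hand side; the structures of reactants and products were optimised once, at B3LYP-D3(BJ)/def2-SVP, and both levels use them; what is compared throughout is the electronic reaction energy in the gas phase; lower means more negative or less positive, and a lower member is named only where the two differ by more than 1.0 kcal/mol.

For the reaction energy at M06-2X/def2-TZVP the calculation returns 13.4 kcal/mol for the 4-methoxyphenyl member and 17.2 kcal/mol for the cyclobutyl member: the 4-methoxyphenyl member is lower in reaction energy by 3.8 kcal/mol.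

Taken at ωB97M-V/def2-TZVP, the reaction energy is 14.8 kcal/mol in the 4-methoxyphenyl member's case and 18.0 kcal/mol in the cyclobutyl member's; the 4-methoxyphenyl member's reaction energy is the lower of the two, by 3.2 kcal/mol.

The difference, the cyclobutyl member's reaction energy less the 4-methoxyphenyl member's, is itself a reaction energy: that of a formal exchange, the cyclobutyl member's reaction run forwards and the 4-methoxyphenyl member's run backwards.

From M06-2X/def2-TZVP to ωB97M-V/def2-TZVP, +1.4 kcal/mol is the shift of the 4-methoxyphenyl member's reaction energy and +0.8 kcal/mol that of the cyclobutyl member's; that takes the difference from +3.8 kcal/mol to +3.2 kcal/mol: a change of 0.6 kcal/mol.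

For this class the count runs over 397 pairs, which draw on 293 reactions: a reaction energy shifts by 0.9 kcal/mol in the median, a difference by 0.2 kcal/mol (sizes only); eight in ten differences change by 0.5 kcal/mol at most; a lower member is named at M06-2X/def2-TZVP in 300 pairs; at ωB97M-V/def2-TZVP that member stays lower in 285, gives way in none, and the call is too close in 15; that count includes this pair.

Looking ahead to the next pair of this class, estimate the difference at ωB97M-V/def2-TZVP by the one at M06-2X/def2-TZVP; eight times out of ten the two lie within 0.5 kcal/mol; the ranking is kept in 285 of 300 ranked pairs; one reaction energy alone shifts by 0.9 kcal/mol in the median, at least double the 0.2 kcal/mol of a difference; the 0.5 kcal/mol reflects how the differences scatter, not how accurate either level is.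

This pair: a change of 0.6 kcal/mol in the difference, outside the 0.5 kcal/mol that covers eight pairs in ten; at M06-2X/def2-TZVP as at ωB97M-V/def2-TZVP, the lower reaction energy belongs to the 4-methoxyphenyl member.

How often such an estimate holds was counted on some computed cases of the class; for further cases it may hold less often.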